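The forecaster thought of a ring closing when it saw `c1ccc([C:9]#[N+:7][CH2-:8])cc1.N#CC[CH:3]=[CH2:4]>>N#CC[C@H:3]1[CH2:8][N:7]=[C:9](c2ccccc2)[CH2:4]1`.

The step drawn here, read from left to right, is a 1,3-dipolar cycloaddition of a nitrile ylide to an alkene.

Partner A is `[CH2-:8][N+:7]#[C:9]c1ccccc1`, which bears N7, C8 and C9, and partner B is `[CH2:4]=[CH:3]CC#N`, which bears C3 and C4.

What can be read off the drawing? In partner A, C8 is a methylene end with a formal negative charge, N7 carries a formal positive charge, and C9 bears the phenyl ring. In partner B, C3 and C4 share the double bond, C4 is the terminal carbon, and C3 bears the cyanomethyl group. Two bonds form, C9-C4 and C8-C3, and they close a ring of five atoms. C4-C3 drops to a single bond in that ring, and C9-N7 drops from a triple to a double bond.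

How high should the climb be? The forecaster judged partner A to be a very reactive dipole. It reasoned that the cyanomethyl group would pull only weakly on the double bond, since one saturated carbon would insulate it. The forecaster concluded that the barrier should be low.

Which forming bond should be the shorter one? The forecaster pictured a high-lying occupied orbital on C8 donating into the empty orbital of the alkene. It reasoned that charge transfer would begin at C8. The phenyl group on C9 was thought to hold that end of the dipole back. The pull of the cyanomethyl group at C3 was thought to favour the same ordering. The forecaster expected C8-C3 to be clearly the shorter bond and C9-C4 the longer one.

Where on the path should the saddle point sit? The forecaster reasoned that a dipole this reactive should bring an early transition state, with both forming bonds still long.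

Now the calculation, beginning with the energies. The level is ωB97M-V/def2-TZVP//B3LYP-D3(BJ)/def2-SVP in the gas phase, the energies are given in electronic energy and a barrier is counted from the separated molecules, unless something else is named. The path comes next: the path has a single stage. In the calculation, the barrier in electronic energy above the separated molecules in the gas phase, always with the saddle point and the minima on both sides as optimised at B3LYP-D3(BJ)/def2-SVP, comes to 3.9 kcal/mol at M06-2X/6-311+G(d,p), 5.4 kcal/mol at ωB97X-D/6-311+G(d,p) and 5.2 kcal/mol at ωB97M-V/def2-TZVP. The blind forecast of 8.5 kcal/mol for the barrier in electronic energy above the separated molecules at ωB97M-V/def2-TZVP//B3LYP-D3(BJ)/def2-SVP in the gas phase lies 3.3 kcal/mol over the calculated value. The ring product comes with a reaction energy of -79.7 kcal/mol at ωB97M-V/def2-TZVP//B3LYP-D3(BJ)/def2-SVP in the gas phase, in electronic energy, between the separate, relaxed molecules of the two sides.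

What do the forming bonds look like at the saddle point? The optimised structure has a C9-C4 distance of 2.31 Å at the transition state. The forecast of 2.65 Å for C9-C4 is 0.34 Å longer than the calculated value.

The second forming bond appears with a C8-C3 distance of 2.57 Å. The forecast of 2.25 Å for C8-C3 is 0.32 Å shorter than the calculated value. Set side by side, C8-C3 at the transition state, 2.57 Å, is longer than C9-C4, 2.31 Å. The forecast that C8-C3 would be the shorter bond does not hold. The ring closes with a C9-C4 distance of 1.52 Å at the product end of the path and a C8-C3 distance of 1.56 Å.

How far have the bonds come at that point? Charges are IAO charges and bond orders are Wiberg bond orders in the IAO basis, at B3LYP-D3(BJ)/def2-SVP. The computed structure has C9-C4 with a bond order of 0.26 at the transition state and C8-C3 with a bond order of 0.23. Alongside them stand C4-C3 with a bond order of 1.68 and C8-N7 with a bond order of 1.42. Between the partners, partner A has given up 0.13 e of charge at the transition state, and partner B has taken up 0.13 e of charge at the transition state. Measured against the whole path, C9-C4 has made 26% of its change in bond order at the transition state, and C8-C3 has made 24% of its change in bond order. Over both bonds, the two forming bonds have made 25% of their change in bond order on average.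

Now the position of the saddle point on the path: the blind forecast that the transition state would be early holds: the transition state is early.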